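`[H]/N=[C:5]([O:2]N)/[CH:3]=[CH:9]\O`

Two bonds carry this rearrangement: C9-O2 forms and C5-O2 breaks. The reactant `[H]/N=[C:5]([O:2]N)/[CH:3]=[CH:9]\O` holds the oxygen O2, which bears an amino group, on the imine carbon C5. C5 is joined to C3, and C3 is joined by a double bond to C9, the carbon that carries the hydroxyl group. In the product `N=[C:5]=[CH:3][CH:9](O)[O:2]N` the same oxygen stands on C9. O2 thus moves from one end of the three-carbon chain C5, C3, C9 to the other. The carbon skeleton answers this shift. C9-C3 drops to a single bond. C5-C3 rises to a double bond, so C5 ends with two double bonds, one to nitrogen and one to C3. The whole change is written `[H]/N=[C:5]([O:2]N)/[CH:3]=[CH:9]\O>>N=[C:5]=[CH:3][CH:9](O)[O:2]N`. The reacting atoms O2, C5, C3 and C9 form a ring of four atoms at the transition state.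

The drawn structures leave several things open. Does O2 let go of C5 and then bind to C9, or do the two events run side by side? Where on the path does the transition state lie? How high is the barrier for such a four-membered arrangement?

Two conventions are needed to follow the path. For the energies, barriers are counted from the minimum at the reactant end of the path; unless something else is named they are given in electronic energy, in the gas phase, at B3LYP-D3(BJ)/def2-SVP. For the bonding, the bond orders are of Wiberg's kind, in the IAO basis and the charges are IAO charges.

The place to look at the reactant end is the oxygen O2 and its two carbon partners, the one it holds and the one it is to reach. The computed path shows that at 2% of the stretch of the path in which the bonds change the electronic energy at B3LYP-D3(BJ)/def2-SVP in the gas phase is 39.0 kcal/mol above the minimum at the reactant end of the path, with C9-O2 at 2.31 Å (bond order 0.04), C5-O2 at 1.44 Å (0.90).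

The next thing to ask is how the two distances from O2 develop relative to each other on the way. As for the sequence, along the path C9-O2 and C5-O2 change together. The location of the saddle point is given on the same scale: the transition state comes at 39% of the stretch of the path in which the bonds change. A look at both bonds there shows that at the transition state, C9-O2 and C5-O2 are about equally far along.

The height of this saddle point answers the third question. The calculation finds a barrier of 61.1 kcal/mol in electronic energy above the minimum at the reactant end of the path at B3LYP-D3(BJ)/def2-SVP in the gas phase. A single-point energy on the same geometry yields a barrier of 58.2 kcal/mol in electronic energy above the minimum at the reactant end of the path at ωB97M-V/def2-TZVP//B3LYP-D3(BJ)/def2-SVP in the gas phase.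

Beyond the saddle point, attention returns to O2 and to the two carbon atoms between which it has travelled. What remains to be read is where the oxygen stands once the bond changes are complete, and what energy belongs to that arrangement. For the product end, at 100% of the stretch of the path in which the bonds change the electronic energy at B3LYP-D3(BJ)/def2-SVP in the gas phase is 30.0 kcal/mol above the minimum at the reactant end of the path, with C9-O2 at 1.47 Å (bond order 0.87), C5-O2 at 2.30 Å (0.04).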